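`C[c:10]1c(N)c[o:8][cH:7]1>>C[C@@H:10]1C(N)=C[O+:8]=[C-:7]1` goes up on the left of our whiteboard, and we call it the first reaction; `C[C:6](C)=[CH:11][CH:4]=[C:12](N)N>>C[C:6]1(C)[C@@H:4]([C:12](N)=[NH2+])[CH-:11]1` goes up on the right, and we call it the second reaction. They share no molecule, and we read each of them off its drawing in turn.

We start on the left. What goes in is `C[c:10]1c(N)c[o:8][cH:7]1`. It is a furan, a five-membered ring of four carbons and one oxygen. We walk round the ring. O8 is the ring oxygen. C7 is bonded to it and bears the hydrogen H7. C10 comes next and bears a methyl group. The carbon beyond C10 bears an amino group, and the remaining ring carbon, with a hydrogen of its own, takes us back to O8. We count the bonds to hydrogen while we are here: three in the methyl group, two on the ring carbons next to oxygen, two in the amino group, seven in all.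

Now the change. H7 leaves C7 and lands on the neighbouring carbon C10. In the language of bonds, C7-H7 breaks and C10-H7 forms, one bond of each kind. Two bonds of the ring answer. C10-C7 drops to a single bond, and C7-O8 rises to a double bond. What comes out is `C[C@@H:10]1C(N)=C[O+:8]=[C-:7]1`. C10 now holds four single bonds, to the methyl group, to the former H7, to C7 and to the carbon with the amino group, and it is a stereocentre in the drawing. C7 has given up its hydrogen and is drawn with a negative charge; O8, doubly bonded to it, is drawn with a positive charge. The amino group stays where it was, on a carbon-carbon double bond that runs to the other neighbour of O8. The ring itself stays closed, and every atom stays in the molecule. At the transition state three of the four named atoms form a ring, and a bond that changes lies outside it. How high is the climb for H7 from C7 to C10?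

The level is ωB97M-V/def2-TZVP on geometries from B3LYP-D3(BJ)/def2-SVP in the gas phase throughout; each barrier is counted from the minimum at the reactant end of the path. Zero-point and thermal terms come from a frequency calculation at B3LYP-D3(BJ)/def2-SVP, at 298.15 K. The barrier of the first reaction, kind by kind, in kcal/mol: 66.1 (electronic energy), 62.9 (with zero-point energy), 62.7 (enthalpy), 63.1 (free energy, harmonic, 1 atm), 63.1 (free energy, low modes after Grimme, 1 M).

Over to the right. What goes in is `C[C:6](C)=[CH:11][CH:4]=[C:12](N)N`, an open chain with two carbon-carbon double bonds separated by one single bond, a diene. C6 is one end of it and bears two methyl groups. C6 is doubly bonded to C11, C11 is singly bonded to C4, each of the two with one hydrogen, and C4 is doubly bonded to C12. C12 is the other end and bears two amino groups. The bonds to hydrogen: six in the two methyl groups, one on C11, one on C4, four in the two amino groups, twelve in all.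

The change here is among carbons. C6-C4 forms, and it is the one bond on this board that forms; none breaks. C6 and C4 are both joined to C11, so a ring closes. It is a three-membered ring, all carbon. C6-C11 drops to a single bond, and C12-C4 drops to a single bond too. What comes out is `C[C:6]1(C)[C@@H:4]([C:12](N)=[NH2+])[CH-:11]1`. C6 keeps its two methyl groups. C11 keeps its hydrogen and is drawn with a negative charge. C4 keeps its hydrogen, is a stereocentre in the drawing, and carries C12 outside the ring. C12 is now drawn with a double bond to one of its two nitrogens, and that nitrogen holds the positive charge. Every hydrogen stays on the atom on which it started.

The barrier of the second reaction, kind by kind, in kcal/mol: 65.6 (electronic energy), 64.1 (with zero-point energy), 63.6 (enthalpy), 64.9 (free energy, harmonic, 1 atm), 64.7 (free energy, low modes after Grimme, 1 M). A move of the standard state from 1 atm to 1 M changes neither free-energy barrier: one species goes in and one saddle point comes out in each reaction. The low modes' treatment after Grimme moves the first reaction's barrier by 0.0 and the second's by -0.2 kcal/mol in the last step, apart from the standard state.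

Now we step back and look at both boards. Alike: each starts from a single neutral molecule with amino and methyl groups on unsaturated carbon, and each ends in a single molecule drawn with a negative charge on a carbon and a positive charge on a doubly bonded heteroatom. In each a new stereocentre appears. Unlike: the left board begins with a ring and keeps it, while the right board begins with a chain and makes a ring. On the left the two charges are drawn on atoms bonded to each other, C7 and O8. On the right C4 and C12 stand between the charged carbon C11 and the charged nitrogen. The left has one amino group and one methyl group, the right has two of each. The left has an oxygen, the right has none. The differences are many, and we keep them all in view.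

Reading the two lists of bonds side by side, one or more of the bonds that form or break in the first reaction end at a hydrogen atom, in the second reaction none does; both start from one molecule and end as one. For the hydrogen shift and the ring closure the calculation finds that the two barriers, within 1.0 kcal/mol of each other in electronic energy, lie 1.6 kcal/mol apart in free energy (low modes after Grimme, 1 M), the second reaction's the higher. One board has a hydrogen in flight, the other has carbons closing a ring: with zero-point energy the first reaction's barrier changes by -3.2 and the second reaction's by -1.5 kcal/mol: the lower step, by 1.7 kcal/mol, is the first reaction's. Now we count the bonds to hydrogen off the drawings, methyl, ring and amino hydrogens alike: the first reaction has seven modes above 2,500 cm-1 in the reactant and six at the saddle point; the second has twelve and twelve; in both the first count equals the number of bonds to hydrogen atoms; in the first reaction one bond to hydrogen breaks, C7-H7, and one such mode is missing at the saddle point; in the second reaction none breaks and none is missing. Split between the stretches of bonds to hydrogen and the rest of each molecule, the first reaction's zero-point step has -4.6 from the modes above 2,500 cm-1 and +1.4 kcal/mol from all other modes together, the second's 0.0 and -1.5 kcal/mol: the part of the modes above 2,500 cm-1 is the lower in the first reaction, by 4.6 kcal/mol. In our pair of a hydrogen shift and a carbon ring closure, as in 79 of 100 pairs of this kind, the reaction with a hydrogen among the atoms whose bonds form or break has the lower zero-point step. In the first reaction the bond to hydrogen that is being broken has lost its stiff stretch at the saddle point: that motion has become the way over the barrier; half a quantum of a stretch near 3,000 cm-1, some 4 kcal/mol, is no longer there to be paid. On the board with the hydrogen moving from one ring carbon to its neighbour, among the 830 reactions from one molecule, where a hydrogen goes from carbon to carbon, the zero-point step has a median of -3.7 and its first and last tenth at -5.2 and -2.7 kcal/mol: the first reaction's, -3.2 kcal/mol, lies between these two tenths. Turning to the closure of the three-membered carbon ring, -1.5 kcal/mol is the second reaction's zero-point step; the 5,257 reactions from one molecule with no hydrogen among the atoms whose bonds form or break have a median of -1.9, with the first tenth at -3.3 and the last at -0.8 kcal/mol: it lies between the two tenths.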